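The bonds to be made in `CO[c:2]1[cH:5][cH:8]o[cH:6]1.Clc1ccccc1[CH:4]=[O:1]>>CO[C:2]1=[CH:5][C@H:8]2O[C@@H:6]1[C@@H:4](c1ccccc1Cl)[O:1]2` are C6-C4 and C8-O1. In the five-membered ring of `CO[c:2]1[cH:5][cH:8]o[cH:6]1`, C2 bears the methoxy group, and C6 and C8 are the two carbons joined to the ring oxygen. In `[O:1]=[CH:4]c1ccccc1Cl`, C4 is the carbonyl carbon and bears the chlorophenyl group, and O1 is its oxygen. C6 takes up C4, and C8 takes up O1. C6-C2, C5-C8 and C4-O1 each drop to a single bond, and C2-C5 rises to a double bond. In the drawn product, C6 and C8 are bridgeheads, linked by the ring oxygen, by the pair C2 and C5, and by the pair C4 and O1.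

The step drawn here, read from left to right, is a hetero-Diels-Alder reaction of a diene with a heterodienophile.

At the saddle point the reacting atoms form a ring of six atoms, and the transition state is endo. That saddle point and the minima on both sides were optimised at B3LYP-D3(BJ)/def2-SVP, and every other level named below is a single point on those geometries. How high is the barrier, what sign does the reaction energy carry, and how far do these numbers differ from one level to another?

Here the level is B3LYP-D3(BJ)/def2-SVP in the gas phase, energies are told in electronic energy and a barrier is measured from the separated molecules, save where something else is named. For the geometry's own level, the calculation gives a 14.3 kcal/mol barrier in electronic energy above the separated molecules at B3LYP-D3(BJ)/def2-SVP in the gas phase. Beside it stands a reaction energy of -0.6 kcal/mol in electronic energy between the separate, relaxed molecules of the two sides at B3LYP-D3(BJ)/def2-SVP in the gas phase.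

What becomes of these two numbers when the functional stays and only the basis set is exchanged? One exchange brings a 13.3 kcal/mol barrier in electronic energy above the separated molecules at B3LYP-D3(BJ)/6-31G(d)//B3LYP-D3(BJ)/def2-SVP in the gas phase. For the two sides there is a reaction energy of -2.5 kcal/mol in electronic energy between the separate, relaxed molecules of the two sides at B3LYP-D3(BJ)/6-31G(d)//B3LYP-D3(BJ)/def2-SVP in the gas phase. Set against B3LYP-D3(BJ)/def2-SVP, B3LYP-D3(BJ)/6-31G(d)//B3LYP-D3(BJ)/def2-SVP moves the barrier, counted from the separated molecules, by 1.0 kcal/mol: the two values count as about the same; both barriers are in electronic energy in the gas phase.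

The other exchange brings an 18.3 kcal/mol barrier in electronic energy above the separated molecules at B3LYP-D3(BJ)/def2-TZVP//B3LYP-D3(BJ)/def2-SVP in the gas phase. Its counterpart for the two sides is a reaction energy of 3.8 kcal/mol in electronic energy between the separate, relaxed molecules of the two sides at B3LYP-D3(BJ)/def2-TZVP//B3LYP-D3(BJ)/def2-SVP in the gas phase. Set against B3LYP-D3(BJ)/def2-SVP, B3LYP-D3(BJ)/def2-TZVP//B3LYP-D3(BJ)/def2-SVP raises the barrier, counted from the separated molecules, by 4.0 kcal/mol; both barriers are in electronic energy in the gas phase.

Now the functional itself changes. A second functional yields a 13.7 kcal/mol barrier in electronic energy above the separated molecules at M06-2X/6-31G(d)//B3LYP-D3(BJ)/def2-SVP in the gas phase. The two sides stand at a reaction energy of -8.0 kcal/mol in electronic energy between the separate, relaxed molecules of the two sides at M06-2X/6-31G(d)//B3LYP-D3(BJ)/def2-SVP in the gas phase. Set against B3LYP-D3(BJ)/def2-SVP, M06-2X/6-31G(d)//B3LYP-D3(BJ)/def2-SVP moves the barrier, counted from the separated molecules, by 0.6 kcal/mol: the two values count as about the same; both barriers are in electronic energy in the gas phase.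

Two levels remain, each with a functional of its own and a basis set of its own. What do they give for the same saddle point? One of them yields a 16.4 kcal/mol barrier in electronic energy above the separated molecules at ωB97X-D/6-311+G(d,p)//B3LYP-D3(BJ)/def2-SVP in the gas phase. For the two sides it has a reaction energy of -3.4 kcal/mol in electronic energy between the separate, relaxed molecules of the two sides at ωB97X-D/6-311+G(d,p)//B3LYP-D3(BJ)/def2-SVP in the gas phase. Set against B3LYP-D3(BJ)/def2-SVP, ωB97X-D/6-311+G(d,p)//B3LYP-D3(BJ)/def2-SVP raises the barrier, counted from the separated molecules, by 2.1 kcal/mol; both barriers are in electronic energy in the gas phase.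

The remaining level yields a 15.4 kcal/mol barrier in electronic energy above the separated molecules at ωB97M-V/def2-TZVP//B3LYP-D3(BJ)/def2-SVP in the gas phase. Its entry for the two sides is a reaction energy of -5.8 kcal/mol in electronic energy between the separate, relaxed molecules of the two sides at ωB97M-V/def2-TZVP//B3LYP-D3(BJ)/def2-SVP in the gas phase.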